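`CC(C)(C)/[C:4](C)=[S+:3]/[O-:6].N#C[C:2]#[C:7]C#N>>CC(C)(C)[C@@:4]1(C)[S:3][O:6][C:7](C#N)=[C:2]1C#N`

`C/[C:4](CC#N)=[S+:3]\[O-:6].N#C[C:2]#[C:7]C#N>>C[C@:4]1(CC#N)[S:3][O:6][C:7](C#N)=[C:2]1C#N`

The two reactions shown share their class: either one, taken from left to right as drawn, is a 1,3-dipolar cycloaddition of a sulfine (a thiocarbonyl oxide) to an alkyne.

One group is swapped between these two drawings, and it sits on C4: the tert-butyl member carries a tert-butyl group there, the cyanomethyl member a cyanomethyl group. C4 is an atom whose bonds change, and the swapped group stands directly on it, on both sides of the arrow. In the cyanomethyl member a methylene carbon is the atom joined to C4, and the cyano group hangs on that methylene. On the left-hand side of each reaction stand two separate molecules. One is the sulfine, with C4 double-bonded to S3, a formal plus charge on S3 and a formal minus charge on O6. The other is the alkyne, with a triple bond C2-C7 and a cyano group on each of those two carbons. On the right-hand side stands one molecule, a neutral ring of five atoms: C4, S3, O6, C7 and C2. Two bonds are new there, C4-C2 and O6-C7. No drawn bond is gone altogether: C4-S3 drops to a single bond, and C2-C7 drops to a double bond. The formal charges on S3 and O6 are gone as well.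

A difference of 1.0 kcal/mol or less is too close to call; above that, the lower reaction energy is the more negative or less positive one; only the level changes; the reaction energies stay electronic and in the gas phase; the same structures, those optimised at B3LYP-D3(BJ)/def2-SVP, are used at both levels; for both members the reaction energy is taken between the separate, relaxed molecules of the two sides, right-hand side less left-hand side.

At B3LYP/def2-SVP the tert-butyl member shows a reaction energy of -47.2 kcal/mol, the cyanomethyl member one of -48.4 kcal/mol; the difference comes to 1.2 kcal/mol, and the lower value belongs to the cyanomethyl member.

Taken at B3LYP-D3(BJ)/def2-SVP, the reaction energy is -58.0 kcal/mol in the tert-butyl member's case and -57.2 kcal/mol in the cyanomethyl member's; the two differ by 0.8 kcal/mol: too close to call.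

The difference, the cyanomethyl member's reaction energy less the tert-butyl member's, is itself a reaction energy: that of a formal exchange, the cyanomethyl member's reaction run forwards and the tert-butyl member's run backwards.

From B3LYP/def2-SVP to B3LYP-D3(BJ)/def2-SVP, -10.8 kcal/mol is the shift of the tert-butyl member's reaction energy and -8.8 kcal/mol that of the cyanomethyl member's; with its sign, the difference is -1.2 kcal/mol before and +0.8 kcal/mol after the change, 2.0 kcal/mol apart.

Within the class (566 counted pairs from 461 reactions), the median shift of a reaction energy is 8.4 kcal/mol in size, the median change of a difference 0.7 kcal/mol; eight in ten differences change by 1.3 kcal/mol or less; a lower member is named at B3LYP/def2-SVP in 429 pairs; at B3LYP-D3(BJ)/def2-SVP that member stays lower in 390, gives way in 1, and the call is too close in 38; that count includes this pair.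

For one more pair from the class, the difference at B3LYP/def2-SVP is kept as the estimate at B3LYP-D3(BJ)/def2-SVP, with 1.3 kcal/mol either way covering eight cases out of ten; of the 429 ranked pairs the ranking survives in 390; for a single reaction energy the median shift is 8.4 kcal/mol, two times the difference's 0.7 kcal/mol or more; the accuracy of either level is not what these counts test.

This pair's own difference changes by 2.0 kcal/mol between the two settings, outside the rule's 1.3 kcal/mol; the ranking that can be given at B3LYP/def2-SVP, with the cyanomethyl member lower, is too close to call at B3LYP-D3(BJ)/def2-SVP.

How often such an estimate holds was counted on some computed cases of the class; for further cases it may hold less often.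

Oxidised sulfur needs a larger basis than def2-SVP. On the same geometries the more reliable ωB97M-V/def2-TZVP gives reaction energies of -52.0 kcal/mol for the tert-butyl member and -51.4 kcal/mol for the cyanomethyl member.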